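`N#CC[N:6]=[N+:7]=[N-:9].Fc1ccc(C[C:2]#[CH:8])cc1`

Five atoms make up the ring in which the bonds change: N6, N7 and N9 of the azide, and C2 and C8 of the alkyne. The reaction as drawn is `N#CC[N:6]=[N+:7]=[N-:9].Fc1ccc(C[C:2]#[CH:8])cc1>>N#CC[n:6]1[n:7][n:9][cH:8][c:2]1Cc1ccc(F)cc1`. As drawn, from left to right, this step is a 1,3-dipolar cycloaddition of an azide to an alkyne.

The azide `N#CC[N:6]=[N+:7]=[N-:9]` is a chain of three nitrogen atoms. N6 stands at one end of the chain and carries a methylene group, which in turn carries the cyano group. N7 stands in the middle with a formal positive charge, and N9 is the terminal atom with a formal negative charge. The alkyne `[CH:8]#[C:2]Cc1ccc(F)cc1` holds the carbon-carbon triple bond C2-C8. C2 carries a methylene group joined to a fluorophenyl ring, and C8 is the terminal carbon, with one hydrogen on it. In the product `N#CC[n:6]1[n:7][n:9][cH:8][c:2]1Cc1ccc(F)cc1` the five atoms stand in one ring of three nitrogen atoms and two carbon atoms. N6 and C2 are neighbours in that ring, each with its original substituent, and C8 keeps its hydrogen. Two bonds form: N6-C2 and N9-C8. The ring also contains N6-N7, N7-N9 and C2-C8, the bonds that the chain and the alkyne bring with them.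

The structures leave three things open: where the transition state lies, how high it stands, and how far the forming bonds have come there. Bond orders are Wiberg bond orders in the IAO basis. Unless something else is named, barriers are counted from the complex of the two partners and given in electronic energy, in the gas phase, at B3LYP-D3(BJ)/def2-SVP. The atom pairs to look at are N6 with C2 and N9 with C8. Once 3% of the stretch of the path in which the bonds change lies behind, the electronic energy at B3LYP-D3(BJ)/def2-SVP in the gas phase has come to 13.0 kcal/mol above the complex of the two partners; N6-C2 measures 2.49 Å (bond order 0.07), N9-C8 measures 2.47 Å (0.08).

Where does the transition state lie? The transition state is reached at 29% of the stretch of the path in which the bonds change. How high does it stand? The calculation gives a barrier that comes to 18.9 kcal/mol above the complex of the two partners, in electronic energy at B3LYP-D3(BJ)/def2-SVP in the gas phase. Beside it stands a barrier that comes to 23.9 kcal/mol above the complex of the two partners, in electronic energy at ωB97M-V/def2-TZVP//B3LYP-D3(BJ)/def2-SVP in the gas phase. The path has a single stage. How far have the forming bonds come at the transition state? Early or late is judged here by the bond orders: on average the two forming bonds have come 22% of their way at the transition state (early under 40%, late over 60%), which makes it early; the place on the way, in per cent of the stretch, is a second measure.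

The pairs N6 with C2 and N9 with C8 remain the ones to look at on the other side of the transition state. Once 99% of the stretch of the path in which the bonds change lies behind, the electronic energy at B3LYP-D3(BJ)/def2-SVP in the gas phase has come to 56.9 kcal/mol below the complex of the two partners; N6-C2 measures 1.48 Å (bond order 1.15), N9-C8 measures 1.39 Å (1.29). The path goes on beyond the point at 99% of that stretch: the energy there is still 11.8 kcal/mol above the minimum at the product end of the path. The calculation puts the step at a reaction energy that comes to -68.7 kcal/mol between the minima at the two ends of the path, in electronic energy at B3LYP-D3(BJ)/def2-SVP in the gas phase.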